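In `F[C:6]F.C[C:1](C)=[CH:4]C1CC1>>C[C:1]1(C)[C:6](F)(F)[C@@H:4]1C1CC1` the bonds to make are C6-C1 and C6-C4, and C1-C4 drops to a single bond, with no bond broken outright. The step drawn here, read from left to right, is an addition of a singlet carbene to an alkene (cyclopropanation). On the left stand two molecules. The carbene is difluorocarbene, `F[C:6]F`: its carbon, C6, carries two fluorines and nothing else. The alkene is `C[C:1](C)=[CH:4]C1CC1`, with its double bond between C1 and C4. C1 carries two methyl groups. C4 carries one hydrogen and a cyclopropyl group, attached through one of that ring's carbons. On the right stands one molecule, `C[C:1]1(C)[C@@H:4](C2CC2)[C:6]1(F)F`. Its new ring has three carbons, and the cyclopropyl group is joined to that ring by a single bond. In the new ring, C6 is the carbon with the two fluorines, C1 the one with the two methyl groups, and C4 the one with the hydrogen and the cyclopropyl group. C4 is drawn as a stereocentre, with one defined configuration in the product. The two starting molecules combine one to one, and nothing is split off. All energies are electronic energies in the gas phase; a reaction energy is the difference between the separate, relaxed molecules of the two sides; the geometries come from B3LYP-D3(BJ)/def2-SVP and stay the same at both levels. At B3LYP/def2-SVP this step's reaction energy is -50.5 kcal/mol; at B3LYP-D3(BJ)/def2-SVP it is -54.5 kcal/mol: the reaction energy shifts by -4.0 kcal/mol. Over 153 counted steps of this class, the median shift is -4.2 kcal/mol, with eight of ten between -7.0 kcal/mol and -3.4 kcal/mol; among those counted, this step lies inside that span. For a further step of this class, its reaction energy at B3LYP/def2-SVP less 4.2 kcal/mol stands for the one at B3LYP-D3(BJ)/def2-SVP; 2.8 kcal/mol is the margin, that span's farthest reach from its median; it is the shift's spread that the margin measures: how near either level comes to the true value is another matter; a margin of more than half the median (2.8 kcal/mol on 4.2 kcal/mol) leaves the sign of the shift settled in eight cases of ten and its size open between -7.0 kcal/mol and -3.4 kcal/mol: what carries over is which way, not how far. This step by the rule: -50.5 kcal/mol less 4.2 kcal/mol comes to -54.7 kcal/mol, against -54.5 kcal/mol at B3LYP-D3(BJ)/def2-SVP, 0.2 kcal/mol away, inside the margin; the rule aside, 4.0 kcal/mol separates the value at B3LYP/def2-SVP from the value at B3LYP-D3(BJ)/def2-SVP.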